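`CC(=O)/[CH:7]=[N+:6](/C)[O-:2].N#CC[CH:8]=[CH2:4]>>CC(=O)[C@@H:7]1[N:6](C)[O:2][C@H:8](CC#N)[CH2:4]1`

`CC(=O)/[CH:7]=[N+:6](/C)[O-:2].C[Se][CH:8]=[CH2:4]>>C[Se][C@@H:8]1[O:2][N:6](C)[C@H:7](C(C)=O)[CH2:4]1`

The two reactions shown share their class: either one, taken from left to right as drawn, is a 1,3-dipolar cycloaddition of a nitrone to an alkene.

The cyanomethyl member and the methylseleno member share one nitrone on the left-hand side: C7 carries an acetyl group and is double-bonded to N6, N6 carries a methyl group and a positive formal charge, and O2, bonded to N6, carries a negative formal charge. Its partner in each case is a monosubstituted alkene, with a double bond between the methylene end C4 and C8. On the right-hand side of each reaction stands one molecule, with a saturated five-membered ring running C7, N6, O2, C8, C4 and back to C7. In both reactions C7-C4 forms and O2-C8 forms. C7-N6 drops to a single bond, C4-C8 drops to a single bond, and the formal charges on N6 and O2 are gone. The one changed group stands on C8, an atom whose bonds change, on the left-hand side and on the right-hand side alike. In the cyanomethyl member C8 is bonded to a methylene carbon that bears the cyano group; in the methylseleno member C8 is bonded to a selenium atom that bears a methyl group.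

The same structures, those optimised in the gas phase, are used in both media; which member has the lower, that is the more negative, reaction energy is said only for differences above 1.0 kcal/mol; the four reaction energies are electronic energies, computed at B3LYP-D3(BJ)/def2-SVP; both reaction energies are defined alike: the difference between the separate, relaxed molecules of the two sides, with the left-hand side subtracted.

The cyanomethyl member's reaction energy in the gas phase amounts to -30.8 kcal/mol, the methylseleno member's to -28.5 kcal/mol: the cyanomethyl member is lower in reaction energy by 2.3 kcal/mol.

Taken in a conductor-like polarizable continuum model of acetonitrile, the reaction energy is -27.1 kcal/mol in the cyanomethyl member's case and -25.0 kcal/mol in the methylseleno member's: the cyanomethyl member is lower in reaction energy by 2.1 kcal/mol.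

On paper, the methylseleno member's reaction forwards and the cyanomethyl member's backwards add up to an exchange, whose energy is the methylseleno member's reaction energy less the cyanomethyl member's.

Putting the conductor-like model of acetonitrile in place of the gas phase shifts the cyanomethyl member's reaction energy by +3.7 kcal/mol and the methylseleno member's by +3.5 kcal/mol; the difference reads +2.3 kcal/mol in the gas phase and +2.1 kcal/mol in the conductor-like model of acetonitrile and so changes by 0.2 kcal/mol.

Within the class (286 counted pairs from 353 reactions), one reaction energy shifts by 3.9 kcal/mol and a pair's difference by 0.7 kcal/mol (median sizes); in eight pairs out of ten the difference changes by 1.4 kcal/mol at most; a lower member can be named in the gas phase in 195 pairs: in the conductor-like model of acetonitrile the same member is lower in 161, the other in none, and the call is too close in 34; this pair was itself counted.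

If a further pair from the class is to be judged, no correction is applied: the difference in the gas phase is taken over in the conductor-like model of acetonitrile, and eight times out of ten that misses by 1.4 kcal/mol or less; the lower member stays the lower in 161 of 195 pairs that can be ranked; the 0.7 kcal/mol of a difference compares with 3.9 kcal/mol for a reaction energy on its own: at least double; the accuracy of the continuum model is not what these counts test.

This pair's own difference changes by 0.2 kcal/mol between the two settings, within the rule's 1.4 kcal/mol; in the gas phase as in the conductor-like model of acetonitrile, the lower reaction energy belongs to the cyanomethyl member.

How often such an estimate holds was counted on some computed cases of the class; for further cases it may hold less often.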